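`CC(C)[C:1]([C:4](C)=[O:10])=[C:2]=[O:9].[CH:3]#[CH:5]>>CC(C)[c:1]1[c:4](C)[o:10][cH:3][cH:5][c:2]1=[O:9]`

`C[C:4](=[O:10])[C:1](C(F)(F)F)=[C:2]=[O:9].[CH:3]#[CH:5]>>C[c:4]1[o:10][cH:3][cH:5][c:2](=[O:9])[c:1]1C(F)(F)F`

Taken from left to right as drawn, each of the two reactions is a [4+2] cycloaddition of an alpha-oxoketene with an alkyne to a 4H-pyran-4-one.

The single change between the two reactions is the group on C1: an isopropyl group in the isopropyl member, a trifluoromethyl group in the trifluoromethyl member. The left-hand side of each reaction holds two molecules. One is an open-chain alpha-oxoketene, in which C1 is double-bonded to C2, C2 is double-bonded to O9, and C1 is singly bonded to C4, the carbonyl carbon of an acetyl group with its oxygen O10. The other is the alkyne, with C3 and C5 joined by a triple bond. The right-hand side holds one molecule, a six-membered ring of O10, C3, C5, C2, C1 and C4, with O9 outside the ring on C2. Two bonds are new in both members: O10-C3 and C2-C5. No bond breaks. C1-C2 drops to a single bond, O10-C4 drops to a single bond, C3-C5 drops to a double bond, and C4-C1 rises to a double bond. On both sides the changed group stands on C1, an atom whose bonds to C2 and C4 change. C1 is next to C2, one end of a new bond.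

The four numbers rest on the structures optimised in the gas phase; right-hand side less left-hand side, taken between the separate, relaxed molecules of the two sides: that is either member's reaction energy; the four reaction energies are electronic energies, computed at B3LYP-D3(BJ)/def2-SVP; lower means more negative or less positive, and a lower member is named only where the two differ by more than 1.0 kcal/mol. The isopropyl member has a reaction energy of -64.3 kcal/mol in the gas phase, the trifluoromethyl member one of -63.4 kcal/mol, 0.9 kcal/mol from each other: no lower member is named. In a conductor-like polarizable continuum model of acetonitrile the reaction energy of the isopropyl member is -62.8 kcal/mol and that of the trifluoromethyl member -64.5 kcal/mol, so that the trifluoromethyl member lies 1.7 kcal/mol lower. The difference, the trifluoromethyl member's reaction energy less the isopropyl member's, is itself a reaction energy: that of a formal exchange, the trifluoromethyl member's reaction run forwards and the isopropyl member's run backwards. As the medium changes, the isopropyl member's reaction energy shifts by +1.5 kcal/mol, the trifluoromethyl member's by -1.1 kcal/mol; the difference between the two changes by 2.6 kcal/mol, from +0.9 kcal/mol to -1.7 kcal/mol. For 333 counted pairs from 229 reactions of the class, a reaction energy shifts by 0.9 kcal/mol in the median, a difference by 0.4 kcal/mol (sizes only); eight in ten differences change by 1.1 kcal/mol at most; a lower member can be named in the gas phase in 217 pairs: in the conductor-like model of acetonitrile the same member is lower in 196, the other in 1, and the call is too close in 20; this pair is one of the pairs counted for the class. If a pair is a new one of this class, take the difference as it stands in the gas phase and use that value in the conductor-like model of acetonitrile: eight pairs out of ten stay within 1.1 kcal/mol; the lower member stays the lower in 196 of 217 pairs that can be ranked; one reaction energy alone shifts by 0.9 kcal/mol in the median, at least double the 0.4 kcal/mol of a difference; the accuracy of the continuum model is not what these counts test. Held against that rule, this pair's difference changes by 2.6 kcal/mol, outside the rule's 1.1 kcal/mol; and a ranking is possible in the conductor-like model of acetonitrile (the trifluoromethyl member lower) but not in the gas phase.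

How often such an estimate holds was counted on some computed cases of the class; for further cases it may hold less often.

With the geometries unchanged, a better level, ωB97M-V/def2-TZVP, gives gas-phase reaction energies of -57.3 kcal/mol for the isopropyl member and -56.4 kcal/mol for the trifluoromethyl member.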